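`c1ccc([NH2+:4][BH3-:9])cc1.C/[CH:5]=[N:6]/C>>c1ccc([NH:4][BH2:9])cc1.C[CH2:5][NH:6]C`

`Fc1ccccc1[NH2+:4][BH3-:9].C/[CH:5]=[N:6]/C>>Fc1ccccc1[NH:4][BH2:9].C[CH2:5][NH:6]C`

The two reactions drawn here belong to one class: read from left to right, each is a transfer of two hydrogens from an amine borane to an imine.

The phenyl member and the 2-fluorophenyl member use the same imine, with a double bond between C5 and N6, a methyl group on C5 and another on N6. The second partner in each is an aniline-type amine bound to borane. N4 carries the ring and two hydrogens, one of them H4, and is bonded to B9, with a positive charge drawn on N4 and a negative charge on B9. B9 carries three hydrogens, one of them H9.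

The bond changes are the same in both reactions. H4-N4 breaks and H4-N6 forms, while B9-H9 breaks and H9-C5 forms. C5-N6 drops to a single bond.

One group differs: the 2-fluorophenyl member has a fluorine where the phenyl member has a hydrogen, on the ring carbon next to the one bonded to N4. That carbon bonded to N4 neither gains nor loses a bond, and the fluorine stands further off, three bonds from N4.

Each reaction gives ethylmethylamine and an aminoborane, in which N4 keeps its ring and one hydrogen and B9 keeps two hydrogens.

Each structure is the one optimised at B3LYP-D3(BJ)/def2-SVP, whatever the level of its energy; every barrier below is an electronic energy in the gas phase; at 1.0 kcal/mol or less a gap counts as too close to call; both members' barriers are counted from the separated molecules. The phenyl member's barrier stands at 9.9 kcal/mol and the 2-fluorophenyl member's at 7.6 kcal/mol at M06-2X/def2-TZVP; the 2-fluorophenyl member's is the lower by 2.3 kcal/mol. At ωB97M-V/def2-TZVP, the phenyl member has a barrier of 10.2 kcal/mol and the 2-fluorophenyl member one of 8.0 kcal/mol, a gap of 2.2 kcal/mol with the 2-fluorophenyl member as the lower. The phenyl member's barrier moves by +0.3 kcal/mol from M06-2X/def2-TZVP to ωB97M-V/def2-TZVP, the 2-fluorophenyl member's by +0.4 kcal/mol; with its sign, as the 2-fluorophenyl member's barrier less the phenyl member's, the gap reads -2.3 kcal/mol and then -2.2 kcal/mol: a move of 0.1 kcal/mol. For the 148 pairs counted in this class, which 122 reactions make up, the median size of a barrier's move is 1.8 kcal/mol, that of a gap's move 0.3 kcal/mol; 0.6 kcal/mol or less holds for eight of ten gaps; counted over the 90 pairs whose gap is called at M06-2X/def2-TZVP: the same order at ωB97M-V/def2-TZVP in 80, the other order in none, too close to call in 10; this pair is one of those counted. Where a further pair of the class comes in, the estimate of the gap at ωB97M-V/def2-TZVP is the gap at M06-2X/def2-TZVP, to within 0.6 kcal/mol in eight cases of ten; a single barrier is another matter: its median move, 1.8 kcal/mol, is at least twice the gap's, 0.3 kcal/mol; none of these numbers says how accurate either level is. This pair's own move of the gap, 0.1 kcal/mol, lies within the 0.6 kcal/mol of eight in ten; the order of the two holds, with the 2-fluorophenyl member the lower at M06-2X/def2-TZVP as at ωB97M-V/def2-TZVP.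

How often such an estimate holds was counted on some computed cases of the class; for further cases it may hold less often.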